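`COC[C:7]1=[CH:1][C:2](=O)[C:9]1(C)C`

We start on the left of the board with a four-membered ring and a carbonyl group in it. Now the substituents. C2 carries the carbonyl oxygen, and its ring neighbour C9 carries two methyl groups. C7, the other neighbour of C9, carries a methoxymethyl group, and C1, the one ring atom with a hydrogen, is joined to C7 by the drawn double bond. The whole step on the board is `COC[C:7]1=[CH:1][C:2](=O)[C:9]1(C)C>>COC[C:7]([CH:1]=[C:2]=O)=[C:9](C)C`. Let us read across the arrow. C2-C9 breaks and the ring opens. C2-C1 rises to a double bond, C7-C9 rises to a double bond, and C1-C7 drops to a single bond. On the right, C7 still carries the methoxymethyl group, C9 still carries its two methyl groups, and C2 still carries its oxygen.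

As drawn, from left to right, this step is an electrocyclic ring opening of a cyclobutenone to a vinylketene.

So we have one saddle point to talk about, and we want its barrier. How high is it? From which point on the energy curve do we count? How does the number move when we keep the geometries and change the level?

Energies are given in electronic energy at ωB97M-V/def2-TZVP//B3LYP-D3(BJ)/def2-SVP in the gas phase and a barrier is counted from the reactant at its lowest located minimum, unless something else is named. For this ring opening, the calculation gives a 33.3 kcal/mol barrier above the reactant at its lowest located minimum, in electronic energy at ωB97M-V/def2-TZVP//B3LYP-D3(BJ)/def2-SVP in the gas phase.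

Next, the starting point. There is one molecule on the left and no partner, so we have no separated pair to count from. The minimum at the reactant end of the path is a starting point of its own, and from there we write down a 33.3 kcal/mol barrier above the minimum at the reactant end of the path, in electronic energy at ωB97M-V/def2-TZVP//B3LYP-D3(BJ)/def2-SVP in the gas phase.

Now let us leave the geometries alone and go through the levels. Side by side, the barrier in electronic energy above the reactant at its lowest located minimum in the gas phase, always with the saddle point and the minima on both sides as optimised at B3LYP-D3(BJ)/def2-SVP, comes to 29.2 kcal/mol at B3LYP-D3(BJ)/def2-SVP, 29.6 kcal/mol at B3LYP/6-31G(d), 34.3 kcal/mol at ωB97X-D/6-311+G(d,p) and 33.3 kcal/mol at ωB97M-V/def2-TZVP. We can also set each value against the one from the level of the geometry itself. For the first comparison, in electronic energy in the gas phase, the change from B3LYP-D3(BJ)/def2-SVP to B3LYP/6-31G(d)//B3LYP-D3(BJ)/def2-SVP moves the barrier, counted from the reactant at its lowest located minimum, by 0.4 kcal/mol: the two values count as about the same. For the second, in electronic energy in the gas phase, the change from B3LYP-D3(BJ)/def2-SVP to ωB97X-D/6-311+G(d,p)//B3LYP-D3(BJ)/def2-SVP raises the barrier, counted from the reactant at its lowest located minimum, by 5.1 kcal/mol.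

Where does the step lead? It ends at the open chain `COCC(C=C=O)=C(C)C`. The step has a reaction energy of 2.7 kcal/mol between the minima at the two ends of the path, in electronic energy at ωB97M-V/def2-TZVP//B3LYP-D3(BJ)/def2-SVP in the gas phase. It also has a reaction energy of 0.0 kcal/mol between the minima at the two ends of the path, in electronic energy at B3LYP-D3(BJ)/def2-SVP in the gas phase.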